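In `CS[C@@]1(C)C[C@@H:2]2[N:9]=[N:5][C@@:8]1(C)[N:6]=[N:7]2>>CS[C@@]1(C)C[CH:2]=[N:9][N:5]=[C:8]1C.[N:7]#[N:6]` two bonds have to break, C8-N6 and N7-C2, and no pair of atoms that stands unbonded in the reactant becomes bonded in the products. Everything else is a change of bond order. N6-N7 rises to a triple bond and departs as molecular nitrogen. C8-N5 rises to a double bond, C2-N9 rises to a double bond, and N9-N5 drops to a single bond. Along the chain C2, N9, N5, C8 the reactant has the sequence single, double, single, and the organic product has double, single, double.

The reactant is a bicycle with C2 and C8 as its bridgeheads, joined by three bridges of two atoms each. N9 and N5 form one azo bridge, N7 and N6 form a second, and the third consists of a methylene carbon on C2 and a quaternary carbon on C8. That quaternary carbon carries a methyl group and a methylthio group, C8 carries a methyl group, and C2 carries a hydrogen. Any two bridges with the bridgeheads make up a six-membered ring, three such rings in all. As drawn, both azo bridges span the bridgeheads alike: N5 and N6 stand on C8, N9 and N7 on C2. The step removes the bridge of N6 and N7 and keeps the bridge of N5 and N9. What remains is a six-membered ring of C2, N9, N5, C8, the quaternary carbon and the methylene carbon, with two carbon-nitrogen double bonds joined through N9-N5. C2 keeps its hydrogen and C8 its methyl group. Of the three stereocentres drawn in the reactant, C2, C8 and the quaternary carbon, the product retains the quaternary carbon alone. No atom on either side carries a formal charge.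

Each number in a solvent rests on single points at the gas-phase geometries, in electronic energy at B3LYP-D3(BJ)/def2-SVP, and is set against the gas phase; the barrier is counted from the minimum at the reactant end of the path; up to 0.5 kcal/mol counts as about the same. For this loss of nitrogen the calculation finds a barrier of 9.1 kcal/mol in the gas phase. In acetonitrile the conductor-like model raises the barrier by 0.2 kcal/mol and SMD raises it by 0.6 kcal/mol: the first counts as about the same as in the gas phase. In toluene the conductor-like model raises the barrier by 0.1 kcal/mol and SMD raises it by 0.4 kcal/mol: both count as about the same as in the gas phase. Acetonitrile and toluene leave the barrier about where the other does, 0.1 kcal/mol apart, both in the conductor-like model. By charge is meant the IAO charge. The labelled atoms are the bridgeheads C2 and C8 and the four nitrogens N5, N6, N7 and N9; at them C8-N6 and N7-C2 break, C8-N5 and C2-N9 rise to double bonds, N6-N7 rises to a triple bond, and N9-N5 drops to a single bond. The labelled atoms bear about as much charge, whatever its sign, at the transition state as at the reactant end of the path. Of every 100 steps computed alike whose labelled atoms bear about as much charge, signs aside, at the transition state, acetonitrile in the conductor-like model lowers the barrier in 54, leaves it about the same in 33 and raises it in 13: this step is one of the 33 with about the same barrier; in SMD acetonitrile raises this step's barrier.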